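Look at the starting molecule with me, `C=C[NH:8][NH:1][CH:4](C)[OH:5]`. What sits where? N8 carries a vinyl group and the hydrogen H8, and it is bonded to N1. N1 has a hydrogen of its own and is bonded to C4. C4 holds a methyl group and the hydroxyl oxygen O5. You see a chain running H8, N8, N1, C4, O5, with an acidic hydrogen at one end and a leaving oxygen at the other.

Now read the products, `C=C/[N:8]=[NH+:1]/[CH-:4]C` and `[OH2:5]`. What has to happen? Water leaves. C4-O5 breaks, N8-H8 breaks, and O5-H8 forms. These three changes happen in the same step. What remains is drawn with a double bond from N8 to N1, a positive formal charge on N1 and a negative one on C4. At the saddle point the reacting atoms form a ring of five atoms: H8, N8, N1, C4 and O5.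

Before any energy, you need the convention: unless something else is named, an energy here is an electronic energy at B3LYP-D3(BJ)/def2-SVP in the gas phase, and a barrier is counted from the minimum at the reactant end of the path. The saddle point and the minima on both sides were optimised there, and the three further levels are single points on those structures.

Here are the open questions. How high is the climb to this five-membered ring? And how much does the number move when you change the level?

Take the shifts one by one. Take away the dispersion term and keep everything else: going from B3LYP-D3(BJ)/def2-SVP to B3LYP/def2-SVP//B3LYP-D3(BJ)/def2-SVP, in electronic energy in the gas phase, moves the barrier, counted from the minimum at the reactant end of the path, by 0.6 kcal/mol, which counts as about the same. What about the next level on our list? There, going from B3LYP-D3(BJ)/def2-SVP to M06-2X/def2-TZVP//B3LYP-D3(BJ)/def2-SVP, in electronic energy in the gas phase, raises the barrier, counted from the minimum at the reactant end of the path, by 5.3 kcal/mol. And for the final level, going from B3LYP-D3(BJ)/def2-SVP to ωB97M-V/def2-TZVP//B3LYP-D3(BJ)/def2-SVP, in electronic energy in the gas phase, raises the barrier, counted from the minimum at the reactant end of the path, by 4.4 kcal/mol.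

Now you can write the barriers themselves side by side, in the same order: keeping the structures of the saddle point and of the minima on both sides as B3LYP-D3(BJ)/def2-SVP gave them, the barrier in electronic energy above the minimum at the reactant end of the path in the gas phase is 42.3 kcal/mol at B3LYP-D3(BJ)/def2-SVP, 42.9 kcal/mol at B3LYP/def2-SVP, 47.7 kcal/mol at M06-2X/def2-TZVP and 46.7 kcal/mol at ωB97M-V/def2-TZVP.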